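The reactant `Fc1ccccc1[C:5](=[CH2:1])[N-:4][N+:8]#[C:3]c1ccccc1` has a terminal methylene carbon, C1, double-bonded to C5. C5 also bears a phenyl ring with a fluorine atom beside its point of attachment, and its third neighbour is N4, drawn with a negative formal charge. N4 is joined to N8, drawn with a positive formal charge, and N8 is triple-bonded to C3, which bears an unsubstituted phenyl ring. C1 and C3 are the two ends of this chain. Written with labels, the step is `Fc1ccccc1[C:5](=[CH2:1])[N-:4][N+:8]#[C:3]c1ccccc1>>Fc1ccccc1[C:5]1=[N:4][N:8]=[C:3](c2ccccc2)[CH2:1]1`. The step drawn here, read from left to right, is a 1,5-electrocyclisation of an N-vinyl nitrile imine. The new bond C3-C1 forms between the two ends. C5-C1 drops to a single bond, and N4-C5 rises to a double bond. C3-N8 is drawn triple on the left and double on the right. The product `Fc1ccccc1C1=NN=C(c2ccccc2)C1` holds a five-membered ring.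

How high is the saddle point between these structures? And does that height stay one number when the kind of energy or the starting point of the count is varied? Energies are given in electronic energy at ωB97M-V/def2-TZVP//B3LYP-D3(BJ)/def2-SVP in the gas phase, unless something else is named, and a barrier is counted from the reactant at its lowest located minimum. For this step the calculation gives a 12.4 kcal/mol barrier in electronic energy above the reactant at its lowest located minimum at ωB97M-V/def2-TZVP//B3LYP-D3(BJ)/def2-SVP in the gas phase.

Zero-point energy is the next kind, and with it the step has an 11.7 kcal/mol barrier in electronic energy with zero-point energy above the reactant at its lowest located minimum at ωB97M-V/def2-TZVP//B3LYP-D3(BJ)/def2-SVP in the gas phase. Enthalpy comes after that, with an 11.1 kcal/mol barrier in enthalpy above the reactant at its lowest located minimum at ωB97M-V/def2-TZVP//B3LYP-D3(BJ)/def2-SVP in the gas phase. Taken as a shift, going from electronic energy to enthalpy at B3LYP-D3(BJ)/def2-SVP in the gas phase lowers the barrier, counted from the reactant at its lowest located minimum, by 1.3 kcal/mol. Free energy is next, at first with every mode harmonic, and the step then has a 13.3 kcal/mol barrier in free energy (harmonic, 1 atm) above the reactant at its lowest located minimum at ωB97M-V/def2-TZVP//B3LYP-D3(BJ)/def2-SVP in the gas phase. Expressed as a shift, going from electronic energy to free energy (harmonic, 1 atm) at B3LYP-D3(BJ)/def2-SVP in the gas phase moves the barrier, counted from the reactant at its lowest located minimum, by 0.9 kcal/mol, which counts as about the same.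

The treatment of low modes after Grimme gives each vibration an entropy between that of a harmonic oscillator and that of a free rotor, the softer the vibration, the closer to the rotor, while zero-point energy and enthalpy stay harmonic. Under that treatment the step has a 12.7 kcal/mol barrier in free energy (low modes after Grimme, 1 atm) above the reactant at its lowest located minimum at ωB97M-V/def2-TZVP//B3LYP-D3(BJ)/def2-SVP in the gas phase. The standard state is the last thing to vary. With harmonic modes, the molar standard state gives a 13.3 kcal/mol barrier in free energy (harmonic, 1 M) above the reactant at its lowest located minimum at ωB97M-V/def2-TZVP//B3LYP-D3(BJ)/def2-SVP in the gas phase. With the low modes after Grimme, it gives a 12.7 kcal/mol barrier in free energy (low modes after Grimme, 1 M) above the reactant at its lowest located minimum at ωB97M-V/def2-TZVP//B3LYP-D3(BJ)/def2-SVP in the gas phase.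

One molecule goes in, so no second partner enters the count. Where, then, does the count begin? Counted from the path's own first minimum, the step shows a 12.4 kcal/mol barrier in electronic energy above the minimum at the reactant end of the path at ωB97M-V/def2-TZVP//B3LYP-D3(BJ)/def2-SVP in the gas phase.

Where does the step lead? The step has a -54.5 kcal/mol reaction energy in electronic energy between the minima at the two ends of the path at ωB97M-V/def2-TZVP//B3LYP-D3(BJ)/def2-SVP in the gas phase. The calculation also gives a -43.9 kcal/mol reaction energy in electronic energy between the minima at the two ends of the path at B3LYP-D3(BJ)/def2-SVP in the gas phase.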